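`CCC(=O)[C:4]1=[CH:5][CH2:1]N(C)[CH2:8]1`

On the left-hand side, C1 and C8 are ring methylene carbons, each bonded to the ring nitrogen, and that nitrogen carries a methyl group. C8 is also bonded to C4, which bears a propanoyl group through its carbonyl carbon, while C1 is also bonded to C5, a ring carbon with one hydrogen. The reaction as drawn is `CCC(=O)[C:4]1=[CH:5][CH2:1]N(C)[CH2:8]1>>CCC(=O)[c:4]1[cH:5][cH:1]n(C)[cH:8]1.[H][H]`. The step drawn here, read from left to right, is a loss of dihydrogen from a five-membered ring (a 1,4-elimination across the ring).

The reactant is a dihydropyrrole and a ketone, with one carbon-carbon double bond in the ring. The right-hand side holds two molecules: a pyrrole with the methyl group on its nitrogen and the propanoyl group on C4, and molecular hydrogen. The new bond is H1-H8, between the hydrogen taken from C1 and the hydrogen taken from C8. H1-C1 breaks and C8-H8 breaks. In the ring, C5-C4 drops to a single bond, while C1-C5 rises to a double bond and C4-C8 rises to a double bond. C1 and C8 each carry one hydrogen in the product.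

A reaction energy is the difference between the separate, relaxed molecules of the two sides; only the level of the energy changes: the geometries are those of B3LYP-D3(BJ)/def2-SVP; all energies are electronic energies in the gas phase. At B3LYP/def2-SVP this step's reaction energy is 0.2 kcal/mol; at B3LYP-D3(BJ)/def2-SVP it is 2.0 kcal/mol: a shift of +1.8 kcal/mol. Over 210 counted steps of this class, the median shift is +1.7 kcal/mol and eight of ten fall between +1.4 kcal/mol and +2.1 kcal/mol; among those counted, this step lies inside that span. For a further step in this class, its reaction energy at B3LYP/def2-SVP plus 1.7 kcal/mol stands for the one at B3LYP-D3(BJ)/def2-SVP; the margin is 0.4 kcal/mol, that span's farthest reach from its median; it is the shift's spread that the margin measures: how near either level comes to the true value is another matter. On this step: 0.2 kcal/mol plus 1.7 kcal/mol gives 1.9 kcal/mol, against 2.0 kcal/mol at B3LYP-D3(BJ)/def2-SVP; 0.1 kcal/mol apart, inside the margin.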